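`CC[C:9]#[N+:1][O-:8].C[C:6]#[C:3]Br>>CC[c:9]1[n:1][o:8][c:6](C)[c:3]1Br`

`Clc1ccccc1[C:9]#[N+:1][O-:8].C[C:6]#[C:3]Br>>C[c:6]1[o:8][n:1][c:9](-c2ccccc2Cl)[c:3]1Br`

The pair shown is made of two reactions of a single class: each time, from left to right as drawn, a 1,3-dipolar cycloaddition of a nitrile oxide to an alkyne.

One change separates the two: the group on C9 is ethyl in the ethyl member and 2-chlorophenyl in the 2-chlorophenyl member. Left-hand side, both members: two molecules. One is a nitrile oxide, the chain C9, N1, O8, with a triple bond C9-N1, a formal plus charge on N1 and a formal minus charge on O8. The other is the same alkyne in both members, with a triple bond C3-C6, bromine on C3 and a methyl group on C6. Right-hand side, both members: one molecule, a five-membered ring running C9, N1, O8, C6, C3 and back to C9. Two bonds are new there, C9-C3 and O8-C6. The triple bonds C9-N1 and C3-C6 are gone, each of these atom pairs now joined by a ring bond, and the formal charges on N1 and O8 are gone too. The changed group sits directly on C9, an atom whose bonds change, on both sides of the arrow. The ethyl group is attached through its methylene carbon; the 2-chlorophenyl group is attached through a ring carbon, with chlorine on the ring carbon next to that one.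

Structures are not part of the comparison: reactants and products are those optimised at B3LYP-D3(BJ)/def2-SVP for both levels; reaction energies are ranked with their signs, the more negative being the lower, and not ranked at 1.0 kcal/mol or less apart; neither the kind of energy nor the medium changes: each number is an electronic reaction energy in the gas phase; one definition serves both members: right-hand side less left-hand side, taken between the separate, relaxed molecules of the two sides.

The ethyl member has a reaction energy of -85.2 kcal/mol at B3LYP-D3(BJ)/def2-SVP, the 2-chlorophenyl member one of -81.8 kcal/mol; the ethyl member's reaction energy is the lower of the two, by 3.4 kcal/mol.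

Taken at B3LYP-D3(BJ)/def2-TZVP, the reaction energy is -80.0 kcal/mol in the ethyl member's case and -76.8 kcal/mol in the 2-chlorophenyl member's: a difference of 3.2 kcal/mol, and the ethyl member lies lower.

Subtracting the ethyl member's reaction energy from the 2-chlorophenyl member's gives the energy of a formal exchange: the 2-chlorophenyl member's reaction forwards, the ethyl member's backwards.

As the level changes, the ethyl member's reaction energy shifts by +5.2 kcal/mol, the 2-chlorophenyl member's by +5.0 kcal/mol; the difference reads +3.4 kcal/mol at B3LYP-D3(BJ)/def2-SVP and +3.2 kcal/mol at B3LYP-D3(BJ)/def2-TZVP and so changes by 0.2 kcal/mol.

For this class the count runs over 245 pairs, which draw on 172 reactions: this change of level shifts a reaction energy by 6.1 kcal/mol and the difference within a pair by 0.4 kcal/mol, median sizes; in eight pairs out of ten the difference changes by at most 0.9 kcal/mol; for the 156 pairs that can be ranked at B3LYP-D3(BJ)/def2-SVP, the ranking at B3LYP-D3(BJ)/def2-TZVP is the same in 144, reversed in none and too close to call in 12; this pair is one of the pairs counted for the class.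

Given a further pair from this class, the difference at B3LYP-D3(BJ)/def2-TZVP can be put equal to the one at B3LYP-D3(BJ)/def2-SVP, a rule that is off by 0.9 kcal/mol or less eight times out of ten; of the 156 ranked pairs the ranking survives in 144; for a single reaction energy the median shift is 6.1 kcal/mol: at least twice a difference's 0.4 kcal/mol; the accuracy of either level is not what these counts test.

The rule, applied to this pair, misses by 0.2 kcal/mol, within the 0.9 kcal/mol allowed; at B3LYP-D3(BJ)/def2-SVP as at B3LYP-D3(BJ)/def2-TZVP, the lower reaction energy belongs to the ethyl member.

How often such an estimate holds was counted on some computed cases of the class; for further cases it may hold less often.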